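In `c1ccc([C:8](/[CH:11]=[CH:5]\[CH:4]=[CH2:9])=[CH:3]/[CH:7]=[CH2:1])nc1>>c1ccc([C:8]2=[CH:11]/[CH:5]=[CH:4]\[CH2:9][CH2:1]/[CH:7]=[CH:3]\2)nc1`, the bond to be made is C9-C1, which joins the two methylene ends of the chain, and as drawn no bond has to be broken. Along the chain the double and single bonds trade places: C9-C4, C5-C11, C8-C3 and C7-C1 each drop to a single bond, while C4-C5, C11-C8 and C3-C7 each rise to a double bond. The pyridine ring stands on C8 at both ends of the step, and the product carries a new ring of eight carbon atoms.

The step drawn here, read from left to right, is an 8 pi electrocyclic ring closure of an octatetraene. The barrier is counted from the lowest conformer of the tetraene; the reactant end of the computed path is a coiled form of the chain that lies above that conformer, so a height counted from that end is smaller and is not the barrier of the reaction.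

How high is the saddle point of this ring closure, what is the reaction energy, and how far do the two numbers differ from level to level? The saddle point and the minima on both sides were optimised at B3LYP-D3(BJ)/def2-SVP, and each of the other levels discussed here is a single point on those same geometries. The setting, unless another is named: electronic energy, B3LYP-D3(BJ)/def2-SVP, the gas phase, with a barrier measured from the reactant at its lowest located minimum. For the formation of C9-C1 the calculation gives a barrier that comes to 14.4 kcal/mol in electronic energy above the reactant at its lowest located minimum at B3LYP-D3(BJ)/def2-SVP in the gas phase. The step as drawn comes out with a -14.2 kcal/mol reaction energy in electronic energy between the reactant and the product, each at its lowest located minimum at B3LYP-D3(BJ)/def2-SVP in the gas phase.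

What do other basis sets give on these geometries? Two of the levels differ from the level of the geometry in the basis set alone. The first of the two yields a barrier that comes to 14.2 kcal/mol in electronic energy above the reactant at its lowest located minimum at B3LYP-D3(BJ)/6-31G(d)//B3LYP-D3(BJ)/def2-SVP in the gas phase. For the whole step it gives a -13.9 kcal/mol reaction energy in electronic energy between the reactant and the product, each at its lowest located minimum at B3LYP-D3(BJ)/6-31G(d)//B3LYP-D3(BJ)/def2-SVP in the gas phase. With B3LYP-D3(BJ)/def2-SVP as the reference, B3LYP-D3(BJ)/6-31G(d)//B3LYP-D3(BJ)/def2-SVP moves the barrier, counted from the reactant at its lowest located minimum, by no more than 0.2 kcal/mol, in electronic energy in the gas phase: the two values count as about the same. The second of the two yields a barrier that comes to 15.5 kcal/mol in electronic energy above the reactant at its lowest located minimum at B3LYP-D3(BJ)/def2-TZVP//B3LYP-D3(BJ)/def2-SVP in the gas phase. Its value for the whole step is a -10.5 kcal/mol reaction energy in electronic energy between the reactant and the product, each at its lowest located minimum at B3LYP-D3(BJ)/def2-TZVP//B3LYP-D3(BJ)/def2-SVP in the gas phase. With B3LYP-D3(BJ)/def2-SVP as the reference, B3LYP-D3(BJ)/def2-TZVP//B3LYP-D3(BJ)/def2-SVP gives a barrier, counted from the reactant at its lowest located minimum, that is 1.1 kcal/mol higher, in electronic energy in the gas phase.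

And what do the levels built on other functionals give for the same saddle point? One of them shares its basis set with the level of the geometry. The single point there produces a barrier that comes to 13.5 kcal/mol in electronic energy above the reactant at its lowest located minimum at PBE0-D3(BJ)/def2-SVP//B3LYP-D3(BJ)/def2-SVP in the gas phase. The step as a whole stands at a -19.7 kcal/mol reaction energy in electronic energy between the reactant and the product, each at its lowest located minimum at PBE0-D3(BJ)/def2-SVP//B3LYP-D3(BJ)/def2-SVP in the gas phase. With B3LYP-D3(BJ)/def2-SVP as the reference, PBE0-D3(BJ)/def2-SVP//B3LYP-D3(BJ)/def2-SVP moves the barrier, counted from the reactant at its lowest located minimum, by no more than 0.9 kcal/mol, in electronic energy in the gas phase: the two values count as about the same.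

Next in line, the computed values are a barrier that comes to 17.1 kcal/mol in electronic energy above the reactant at its lowest located minimum at M06-2X/6-31G(d)//B3LYP-D3(BJ)/def2-SVP in the gas phase and a -17.2 kcal/mol reaction energy in electronic energy between the reactant and the product, each at its lowest located minimum at M06-2X/6-31G(d)//B3LYP-D3(BJ)/def2-SVP in the gas phase. With B3LYP-D3(BJ)/def2-SVP as the reference, M06-2X/6-31G(d)//B3LYP-D3(BJ)/def2-SVP gives a barrier, counted from the reactant at its lowest located minimum, that is 2.7 kcal/mol higher, in electronic energy in the gas phase.

The remaining level, as a single point on the saddle point and the minima, returns a barrier that comes to 19.4 kcal/mol in electronic energy above the reactant at its lowest located minimum at ωB97M-V/def2-TZVP//B3LYP-D3(BJ)/def2-SVP in the gas phase, along with a -15.2 kcal/mol reaction energy in electronic energy between the reactant and the product, each at its lowest located minimum at ωB97M-V/def2-TZVP//B3LYP-D3(BJ)/def2-SVP in the gas phase. With B3LYP-D3(BJ)/def2-SVP as the reference, ωB97M-V/def2-TZVP//B3LYP-D3(BJ)/def2-SVP gives a barrier, counted from the reactant at its lowest located minimum, that is 5.0 kcal/mol higher, in electronic energy in the gas phase.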